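`CC(C)CC[C@:5]1([N:9](C)C)[N:7]=[N:3]1`

C5-N7 and C5-N3 are the two bonds that have to break in `CC(C)CC[C@:5]1([N:9](C)C)[N:7]=[N:3]1>>CC(C)CC[C:5][N:9](C)C.[N:7]#[N:3]`, and no bond is drawn as forming.

The step drawn here, read from left to right, is a loss of dinitrogen from a diazirine to a carbene.

The reactant holds a three-membered ring. Its members are C5, N7 and N3, with N7-N3 drawn as a double bond. Outside the ring, C5 carries two groups: an isopentyl chain and the dimethylamino group, attached through N9. On the right of the arrow, N7-N3 stands as the triple bond of free dinitrogen, and C5 keeps only the chain and N9. C5-N9 is drawn single on both sides.

Open questions for myself: how far do the two ring bonds to carbon stretch on the way up? What do N7-N3 and C5-N9 do meanwhile? What happens to the charge on C5? Where between the two ends does the transition state lie, and how high is it?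

Note on conventions: the charges are IAO charges and the bond orders are of Wiberg's kind, in the IAO basis, at B3LYP-D3(BJ)/def2-SVP.

Geometry goes first. The ring carries C5-N7 measuring 1.49 Å at the reactant end of the path and C5-N3 measuring 1.47 Å. The optimised geometry then has C5-N7 at 1.98 Å and C5-N3 at 1.67 Å at the transition state. Bond orders give a bond order of 0.53 for C5-N7 and a bond order of 0.74 for C5-N3. In terms of progress, C5-N7 has made 42% of its change in bond order, and C5-N3 has made 22% of its change in bond order. At the transition state, C5-N7 is further along than C5-N3.

For the remaining two bonds on my list, the calculation shows a bond order of 2.25 for N7-N3 at the transition state and a bond order of 1.34 for C5-N9.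

The carbon itself appears as C5 with a charge of 0.23 e at the reactant end of the path, and then as C5 with a charge of 0.07 e at the transition state.

Now the position of the saddle point between the two ends. On average the two breaking bonds stand at 32% of their change in bond order, and this is an early transition state. Does anything stand between reactant and carbene? The path runs in one stage.

That leaves the energies. Energies are given in electronic energy at ωB97M-V/def2-TZVP//B3LYP-D3(BJ)/def2-SVP in the gas phase, unless something else is named, and a barrier is counted from the minimum at the reactant end of the path. How high is the climb? The calculation gives a 19.7 kcal/mol barrier in electronic energy above the minimum at the reactant end of the path at ωB97M-V/def2-TZVP//B3LYP-D3(BJ)/def2-SVP in the gas phase. Where does the step end? With dinitrogen gone, the carbene stands at a reaction energy of -21.8 kcal/mol in electronic energy between the minima at the two ends of the path at ωB97M-V/def2-TZVP//B3LYP-D3(BJ)/def2-SVP in the gas phase.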